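`[BH3-:4][NH3+:6].C/[CH:9]=[N:8]/c1ccc(OC(F)(F)F)cc1>>[BH2:4][NH2:6].C[CH2:9][NH:8]c1ccc(OC(F)(F)F)cc1`

`[BH3-:4][NH3+:6].C/[CH:9]=[N:8]/c1ccc(F)cc1>>[BH2:4][NH2:6].C[CH2:9][NH:8]c1ccc(F)cc1`

The pair shown is made of two reactions of a single class: from left to right as drawn, a transfer of two hydrogens from an amine borane to an imine each time.

The single change between the two structures is one substituent on the aryl ring of the imine: the trifluoromethoxy member carries a trifluoromethoxy group at the ring position where the fluoro member carries a fluorine atom. The left-hand side of each reaction holds two molecules. One is the amine borane, in which B4 bears three hydrogens, H4 among them, and is bonded to N6, which bears three hydrogens, H6 among them. The other is the imine, in which C9 carries a methyl group and is double-bonded to N8, and N8 is bonded to the aryl ring. The right-hand side also holds two molecules. One consists of B4 and N6 with two hydrogens on each. The other is a secondary amine, in which N8 bears the former H6, the aryl ring and an ethyl group whose methylene carbon is C9. In both members, H6-N8 and H4-C9 are new bonds, H6-N6 and B4-H4 break, and C9-N8 drops to a single bond. The changed group stands on none of the atoms whose bonds change, and on no atom next to one. The ring carbon bonded to N8 is the neighbour of such an atom, and the group stands para to that carbon, in the imine on the left-hand side and in the amine on the right-hand side.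

Neither the level nor the medium changes: each number is a reaction energy at B3LYP-D3(BJ)/def2-SVP in the gas phase; the same structures, optimised at B3LYP-D3(BJ)/def2-SVP, are used for both kinds of energy, and the harmonic frequencies come from that level; two reaction energies within 1.0 kcal/mol of each other are too close to call; otherwise the more negative one is named as the lower; for both members the reaction energy is taken between the separate, relaxed molecules of the two sides, right-hand side less left-hand side; in the free energies the temperature is 298.15 K and each molecule is an ideal gas at 1 atm.

In electronic energy the reaction energy of the trifluoromethoxy member is -30.9 kcal/mol and that of the fluoro member -29.7 kcal/mol; the trifluoromethoxy member's reaction energy is the lower of the two, by 1.2 kcal/mol.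

In free energy the trifluoromethoxy member shows a reaction energy of -28.8 kcal/mol, the fluoro member one of -28.0 kcal/mol: a difference of 0.8 kcal/mol, too close to call.

The difference, the fluoro member's reaction energy less the trifluoromethoxy member's, is what a formal exchange would cost or give: the fluoro member's reaction forwards together with the trifluoromethoxy member's backwards.

Between electronic energy and free energy the shifts in reaction energy are +2.1 kcal/mol for the trifluoromethoxy member, +1.7 kcal/mol for the fluoro member; the difference between the two changes by 0.4 kcal/mol, from +1.2 kcal/mol to +0.8 kcal/mol.

The count for this class covers 151 pairs built from 125 reactions: signs aside, the median is 2.0 kcal/mol for a reaction energy's shift and 0.4 kcal/mol for a difference's change, and 0.8 kcal/mol bounds the change in eight pairs out of ten; a lower member is named in electronic energy in 95 pairs; in free energy that member stays lower in 83, gives way in none, and the call is too close in 12; this pair is part of that count.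

In the case of one more pair from this class, estimate the difference in free energy by the one in electronic energy; eight times out of ten the two lie within 0.8 kcal/mol; of the 95 ranked pairs the ranking survives in 83; for a single reaction energy the median shift is 2.0 kcal/mol, two times the difference's 0.4 kcal/mol or more; what is measured is the change of the kind of energy, not the error of the harmonic treatment.

Carried over unchanged, this pair's difference would be off by 0.4 kcal/mol, within the 0.8 kcal/mol allowed; and a ranking is possible in electronic energy (the trifluoromethoxy member lower) but not in free energy.

How often such an estimate holds was counted on some computed cases of the class; for further cases it may hold less often.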